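Groups at the reacting atoms, straight from the drawing of `O=[N+]([O-])c1ccc(-c2cccc(-[c:9]3[o:7][c:8](=O)[s:4][n:6]3)c2)cc1>>O=[C:8]=[O:7].O=[N+]([O-])c1ccc(-c2cccc([C:9]#[N+:6][S-:4])c2)cc1`: C9 carries a benzene ring, and that ring bears a para-nitrophenyl ring at the position meta to C9. C8 carries an exocyclic carbonyl oxygen.

As drawn, from left to right, this step is a loss of carbon dioxide from a 1,3,4-oxathiazol-2-one to a nitrile sulfide.

Left side, one molecule: a five-membered ring of C9, O7, C8, S4 and N6, with the aryl group on C9. O7 lies between C9 and C8, and S4 lies between C8 and N6. Neither C8 nor C9 bears a hydrogen, and O7, S4 and N6 carry no substituent outside the ring. The formal charges on this side sit on the nitro group alone.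

Right side, two molecules. One is carbon dioxide, with C8 at its centre, O7 at one end and the carbonyl oxygen of the ring at the other. The other is the nitrile sulfide, an open chain: the aryl group on C9, C9 triple-bonded to N6, N6 bonded to S4, with a formal plus charge on N6 and a formal minus charge on S4.

Gone on the product side are C9-O7 and S4-C8, and with these two breaks the ring is open. No new pair of atoms is bonded. C8-O7 rises to a double bond. Drawn with localised bonds, C9-N6 is a double bond in the ring, and on the product side it is a triple bond.

Each reaction energy is taken between the separate, relaxed molecules of the two sides; one set of geometries, optimised at B3LYP-D3(BJ)/def2-SVP, serves both levels; electronic energies in the gas phase are used throughout. This step's reaction energy reads 15.1 kcal/mol at B3LYP-D3(BJ)/def2-SVP and 22.4 kcal/mol at ωB97M-V/def2-TZVP; that is a shift of +7.3 kcal/mol. In this class, with 261 steps counted, the shift has a median of +7.5 kcal/mol, eight of ten from +6.1 kcal/mol to +9.0 kcal/mol; among those counted, this step lies inside that span. Given a further step of the class, the class's rule gives its reaction energy at ωB97M-V/def2-TZVP as the one at B3LYP-D3(BJ)/def2-SVP plus 7.5 kcal/mol, with a margin of 1.5 kcal/mol, as far as that span reaches from the median; it is the shift's spread that the margin measures: how near either level comes to the true value is another matter. Worked on this step, 15.1 kcal/mol plus 7.5 kcal/mol makes 22.6 kcal/mol, where ωB97M-V/def2-TZVP gives 22.4 kcal/mol; the difference, 0.2 kcal/mol, is inside the margin.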